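Student: How high is the barrier when a hydrogen molecule adds across the bond between the two carbonyl carbons of this small ring, and how does the transition state look?

Let me begin with what a forecaster had to go on. It saw the drawn structures, the list of bonds that change, and the question. It saw nothing of the calculation. The drawing is `C=C1C[C:8](=O)[C:7]1=O.[H][H]>>C=C(C[CH:8]=O)[CH:7]=O`. To name the molecules: partner A is `[H][H]`, which bears Ha and Hb, and partner B is `C=C1C[C:8](=O)[C:7]1=O`, which bears C7 and C8. In the ring compound, C7 and C8 are neighbouring carbonyl carbons in a ring of four carbon atoms, and C7 is also joined to the ring carbon that bears the exocyclic methylene group. C7-Hb forms and C8-Ha forms, while Hb-Ha breaks and C7-C8 breaks, so the ring opens to the dialdehyde `C=C(C=O)CC=O`. At the transition state the reacting atoms form a ring of four atoms.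

Now the reasoning from the structures alone. The forecaster pictured the hydrogen molecule lying over the bond between the carbonyl carbons, without a catalyst or a polar route. It reasoned that two strong single bonds would have to give way before the new ones could pay for them, so the step should be very costly. The forecaster thought that the bond between two adjacent carbonyl carbons in a small ring should be weak and that opening it should release energy, which would take something off the cost. It reasoned that the required stretch of the hydrogen molecule would still keep the barrier high. For the geometry, the forecaster expected both new bonds to hydrogen to be stretched beyond their final lengths. It guessed that the one to C7 would be slightly the longer, because C7 ends up conjugated with the methylene group and should lag a little. The forecaster judged that the transition state would sit in the middle of the path, since the hydrogen molecule should have to be almost broken despite the energy released.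

Turn to the optimised saddle point, bond by bond. It has C7-Hb at 1.61 Å at the transition state. The forecast of 1.55 Å for C7-Hb was 0.06 Å too short, which counts as a hit. The other new bond appears as C8-Ha at 1.55 Å. For this second length, the forecast of 1.50 Å for C8-Ha was 0.05 Å too short, which counts as a hit. The two bonds that break stand as Hb-Ha at 1.01 Å and C7-C8 at 2.10 Å.

Next comes the question of how far each bond has changed, and here a convention is needed: the bond orders are of Wiberg's kind, in the IAO basis and the charges are IAO charges, at B3LYP-D3(BJ)/def2-SVP. Among the bonds being made, C7-Hb has covered 22% of the way to its product bond order at the transition state, and C8-Ha has covered 38% of the way to its product bond order. Among those being given up, Hb-Ha has covered 68% of the way to its product bond order, and C7-C8 has covered 63% of the way to its product bond order. Over the whole set, on average the four forming and breaking bonds stand at 48% of their change in bond order. As to where that places the saddle point, the blind forecast that the transition state would be central holds: the transition state is central.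

That leaves the height you asked about. A word on bookkeeping: energies are given in electronic energy at M06-2X/def2-TZVP//B3LYP-D3(BJ)/def2-SVP in the gas phase, unless something else is named, and a barrier is counted from the separated molecules. The calculation finds a barrier in electronic energy above the separated molecules at M06-2X/def2-TZVP//B3LYP-D3(BJ)/def2-SVP in the gas phase that comes to 62.2 kcal/mol. Set against that figure, the blind forecast of 68.0 kcal/mol for the barrier in electronic energy above the separated molecules at M06-2X/def2-TZVP//B3LYP-D3(BJ)/def2-SVP in the gas phase was 5.8 kcal/mol too high.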